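`COc1ccc([N+:2]([BH3-:3])=[CH2:7])cc1>>COc1ccc([N:2]([BH2:3])[CH3:7])cc1`

`CC(=O)OC[N+:2]([BH3-:3])=[CH2:7]>>CC(=O)OC[N:2]([BH2:3])[CH3:7]`

The pair shown is made of two reactions of a single class: from left to right as drawn, a hydride shift from boron to carbon in the Lewis adduct of a borane and an imine each time.

The two members differ in a single group on N2: a 4-methoxyphenyl group in the 4-methoxyphenyl member, an acetoxymethyl group in the acetoxymethyl member. On the left-hand side of each reaction stands one molecule: N2, with a formal positive charge, is double-bonded to the methylene carbon C7 and singly bonded to B3, a boron atom with a formal negative charge and three hydrogens, H3 among them. On the right-hand side stands one neutral molecule, in which C7 is a methyl carbon and B3 has two hydrogens. The new bond there is H3-C7; B3-H3 is lost, and C7-N2 drops to a single bond. The changed group sits on N2, an atom whose bonds change, on both sides of each reaction. In the 4-methoxyphenyl member, a carbon of the benzene ring is bonded to N2, and the methoxy group stands on the ring carbon para to it, away from the atoms whose bonds change. In the acetoxymethyl member, a methylene carbon is bonded to N2, and the acetoxy oxygen stands on that carbon, next to N2 but one.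

Neither the kind of energy nor the level changes: each number is an electronic reaction energy at B3LYP-D3(BJ)/def2-SVP; right-hand side less left-hand side, taken between the reactant and the product, each at its lowest located minimum: that is either member's reaction energy; in the solvent model no structure is relaxed again: reactants and products stand as optimised in the gas phase; lower means further towards the negative; at 1.0 kcal/mol or less apart, two reaction energies are too close to call.

In the gas phase, -30.4 kcal/mol is computed as the reaction energy of the 4-methoxyphenyl member, -32.9 kcal/mol as that of the acetoxymethyl member: the acetoxymethyl member is lower in reaction energy by 2.5 kcal/mol.

The reaction energies in a conductor-like polarizable continuum model of toluene are -27.2 kcal/mol (the 4-methoxyphenyl member) and -29.3 kcal/mol (the acetoxymethyl member); the acetoxymethyl member's reaction energy is the lower of the two, by 2.1 kcal/mol.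

The acetoxymethyl member's reaction energy less the 4-methoxyphenyl member's equals the energy of an exchange on paper, in which the acetoxymethyl member's reaction runs forwards and the 4-methoxyphenyl member's backwards.

The shifts from the gas phase to the conductor-like model of toluene are +3.2 kcal/mol (the 4-methoxyphenyl member) and +3.6 kcal/mol (the acetoxymethyl member); the difference was -2.5 kcal/mol and becomes -2.1 kcal/mol: a change of 0.4 kcal/mol.

The count for this class covers 115 pairs built from 80 reactions: by size, reaction energies shift by 3.0 kcal/mol in the median and differences change by 0.4 kcal/mol; eight in ten differences change by no more than 0.6 kcal/mol; of 79 pairs with a lower member in the gas phase, that member is still the lower in the conductor-like model of toluene in 72, the other one in none, and the call is too close in 7; that count includes this pair.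

If the pair is a new one of this class, take the difference as it stands in the gas phase and use that value in the conductor-like model of toluene: eight pairs out of ten stay within 0.6 kcal/mol; in 72 of the 79 ranked pairs the lower member stays the same; for a single reaction energy the median shift is 3.0 kcal/mol, two times the difference's 0.4 kcal/mol or more; whether the continuum model is right in itself, these counts do not say.

This pair's own difference changes by 0.4 kcal/mol between the two settings, within the rule's 0.6 kcal/mol; and the acetoxymethyl member keeps the lower reaction energy from the gas phase to the conductor-like model of toluene.

How often such an estimate holds was counted on some computed cases of the class; for further cases it may hold less often.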